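`CC(C)[C:5](C)=[C:8]=O.CO[C:6](C)=[C:7]=O`

What happens to C5-C7, C8-C6, C5-C8 and C6-C7 in `CC(C)[C:5](C)=[C:8]=O.CO[C:6](C)=[C:7]=O>>CO[C@:6]1(C)[C:8](=O)[C@:5](C)(C(C)C)[C:7]1=O`? C5-C7 forms and C8-C6 forms, and these two new bonds join the partners. C5-C8 drops to a single bond, and C6-C7 drops to a single bond. Each of these two links between carbons stays in place as a bond.

Which atoms carry these changes? In `C[C:5](=[C:8]=O)C(C)C`, C5 bears a methyl group and an isopropyl group and has a double bond to C8, and C8 has a double bond to oxygen. In `CO[C:6](C)=[C:7]=O`, C6 bears a methyl group and a methoxy group and has a double bond to C7, and C7 has a double bond to oxygen.

Which ends are joined? Each new bond runs from the substituted carbon of one partner to the carbonyl carbon of the other. C5 is joined to C7, and C6 is joined to C8.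

What does that make? The product `CO[C@:6]1(C)[C:8](=O)[C@:5](C)(C(C)C)[C:7]1=O` is a four-membered ring of carbon atoms, with C6, C8, C5 and C7 in that order around it. C7 and C8 stand opposite each other as the two ketone carbons of the ring. C5 and C6 also stand opposite each other, and each is drawn with a defined configuration.

How does each atom look in the product? C7 has single bonds to C5 and C6 and a double bond to oxygen, and C8 has the same set. C5 holds its methyl and isopropyl groups and its two ring bonds. C6 holds its methyl and methoxy groups and its two ring bonds.

What stays untouched? Every atom of the two partners ends up in the product, no hydrogen moves, and neither side carries a formal charge.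

How high is the saddle point of this step?

Each number in a solvent rests on single points at the gas-phase geometries, in electronic energy at B3LYP-D3(BJ)/def2-SVP, and is set against the gas phase; the barrier is counted from the complex of the two partners; up to 0.5 kcal/mol counts as about the same. The calculation finds a barrier of 13.1 kcal/mol in the gas phase. With the conductor-like model, acetonitrile lowers the barrier by 3.7 kcal/mol; toluene lowers it by 1.9 kcal/mol. With SMD, acetonitrile lowers the barrier by 3.9 kcal/mol; toluene lowers it by 1.8 kcal/mol. For each solvent the two continuum models, the conductor-like one and SMD, give barriers within 0.5 kcal/mol of each other.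

By charge is meant the IAO charge. The labelled atoms are the four carbons C5, C6, C7 and C8 as drawn, where C5-C7 forms, C8-C6 forms, C5-C8 drops to a single bond and C6-C7 drops to a single bond. Signs aside, the labelled atoms bear 0.12 e less charge at the transition state than at the reactant end of the path. In every 100 of the 7,221 steps computed alike whose labelled atoms bear over 0.10 e less charge, signs aside, at the transition state, acetonitrile in the conductor-like model lowers the barrier in 31, raises it in 32 and leaves it about the same in 37: this step belongs to the 31 with the lower barrier; in SMD acetonitrile lowers this step's barrier.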